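A: On the left of `CN(C)C(=O)[C:1]1=[CH:4][CH2:11][C:6](C)=[CH:5][CH2:3]1>>CN(C)C(=O)[c:1]1[cH:3][cH:5][c:6](C)[cH:11][cH:4]1.[H][H]`, the dimethylamide group sits on C1 and the methyl group sits on C6. C1 is bonded to C3, and C6 is bonded to C11. The hydrogens that leave are H3 on C3 and H11 on C11. As drawn, from left to right, this step is a loss of dihydrogen from a cyclohexa-1,4-diene to an arene.

B: Which drawn bonds change?

A: H3-H11 forms, while H3-C3 and C11-H11 break.

B: What would one expect from the structures alone?

A: The forecaster reasoned that two carbon-hydrogen bonds would break while only one new bond would form, and it mistook those two for strong bonds, though they are doubly allylic and so relatively weak. It expected the gain from the new arene to be only partly developed at the saddle point. The forecaster mistakenly thought that the ring would have to flatten on the way there, though such a ring is already nearly flat and must fold to bring H3 and H11 together. It judged that the two groups would shift the barrier by a small amount.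

B: And the balance between the two sides?

A: The forecaster reasoned that the two carbon-hydrogen bonds lost would be worth roughly the new bond plus the stabilization of the arene. It expected the balance to tip toward the products, helped by conjugation of the amide with the finished ring.

B: How high is the saddle point, then?

A: Here the level is ωB97M-V/def2-TZVP//B3LYP-D3(BJ)/def2-SVP in the gas phase, energies are told in electronic energy and a barrier is measured from the reactant at its lowest located minimum, save where something else is named. The calculation gives a barrier of 49.5 kcal/mol above the reactant at its lowest located minimum, in electronic energy at ωB97M-V/def2-TZVP//B3LYP-D3(BJ)/def2-SVP in the gas phase. The blind forecast of 44.0 kcal/mol for the barrier in electronic energy above the reactant at its lowest located minimum at ωB97M-V/def2-TZVP//B3LYP-D3(BJ)/def2-SVP in the gas phase came out 5.5 kcal/mol too low.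

B: Is that the one barrier to quote?

A: It is one of several for the same saddle point. Adding the zero-point term leaves a barrier of 45.0 kcal/mol above the reactant at its lowest located minimum, in electronic energy with zero-point energy at ωB97M-V/def2-TZVP//B3LYP-D3(BJ)/def2-SVP in the gas phase.

B: And enthalpy?

A: The enthalpy of activation is the difference in enthalpy between the transition state and the reactant. Here the step has a barrier of 44.5 kcal/mol above the reactant at its lowest located minimum, in enthalpy at ωB97M-V/def2-TZVP//B3LYP-D3(BJ)/def2-SVP in the gas phase. Free energy brings a barrier of 45.5 kcal/mol above the reactant at its lowest located minimum, in free energy (harmonic, 1 atm) at ωB97M-V/def2-TZVP//B3LYP-D3(BJ)/def2-SVP in the gas phase. A changed treatment of the low modes brings a barrier of 45.4 kcal/mol above the reactant at its lowest located minimum, in free energy (low modes after Grimme, 1 atm) at ωB97M-V/def2-TZVP//B3LYP-D3(BJ)/def2-SVP in the gas phase.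

B: What about the standard state?

A: Changing it gives a barrier of 45.5 kcal/mol above the reactant at its lowest located minimum, in free energy (harmonic, 1 M) at ωB97M-V/def2-TZVP//B3LYP-D3(BJ)/def2-SVP in the gas phase. With the changed low modes as well, the step has a barrier of 45.4 kcal/mol above the reactant at its lowest located minimum, in free energy (low modes after Grimme, 1 M) at ωB97M-V/def2-TZVP//B3LYP-D3(BJ)/def2-SVP in the gas phase.

B: Does the starting point of the count matter?

A: The minimum at the reactant end of the path is a starting point of its own. Counted from there, the calculation finds a barrier of 49.5 kcal/mol above the minimum at the reactant end of the path, in electronic energy at ωB97M-V/def2-TZVP//B3LYP-D3(BJ)/def2-SVP in the gas phase.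

B: Where does the step lead?

A: The path shows a reaction energy that comes to 1.6 kcal/mol between the minima at the two ends of the path, in electronic energy at ωB97M-V/def2-TZVP//B3LYP-D3(BJ)/def2-SVP in the gas phase. The step also shows a reaction energy that comes to -2.0 kcal/mol between the minima at the two ends of the path, in electronic energy at B3LYP-D3(BJ)/def2-SVP in the gas phase. The separate molecules give a reaction energy that comes to 2.8 kcal/mol between the separate, relaxed molecules of the two sides, in electronic energy at ωB97M-V/def2-TZVP//B3LYP-D3(BJ)/def2-SVP in the gas phase. As for the balance of the two sides, the blind forecast of -3.0 kcal/mol for the reaction energy in electronic energy between the separate, relaxed molecules of the two sides at ωB97M-V/def2-TZVP//B3LYP-D3(BJ)/def2-SVP in the gas phase came out 5.8 kcal/mol too low.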